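The groups at the reacting atoms can be read off the drawing: `CC[N+:2](=[CH2:1])[O-:6].Fc1ccccc1[C:4]#[CH:5]>>CC[N:2]1[CH2:1][CH:5]=[C:4](c2ccccc2F)[O:6]1`. As drawn, from left to right, this step is a 1,3-dipolar cycloaddition of a nitrone to an alkyne.

On the left stand two molecules. In the nitrone `[CH2:1]=[N+:2]([O-:6])CC`, the ethyl group sits on N2, which bears the formal positive charge, while O6 bears the formal negative charge. C1 is an unsubstituted methylene end. The alkyne `[CH:5]#[C:4]c1ccccc1F` is terminal: C5 carries a hydrogen, and C4 carries a phenyl ring with a fluorine in the ortho position. The two ends of the alkyne are therefore unlike, and the drawing pairs C1 with C5 and O6 with C4, which places the aryl-bearing carbon on oxygen.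

On the right stands one molecule, `CC[N:2]1[CH2:1][CH:5]=[C:4](c2ccccc2F)[O:6]1`, with a ring of five atoms: N2, C1, C5, C4 and O6. C1-C5 is a new bond, and O6-C4 is a new bond. No bond between the labelled atoms is gone outright. C1-N2 drops to a single bond, and C5-C4 passes from a triple to a double bond, the one double bond of the ring. In the product, O6 and the aryl group share C4, and C5 keeps its hydrogen. The drawing of the product shows neither of the formal charges on N2 and O6.

Throughout this class two molecules become one; both reaction energies are differences between the separate, relaxed molecules of the two sides, product side less reactant side; geometries, harmonic frequencies and energies are all computed at B3LYP-D3(BJ)/def2-SVP in the gas phase; free energies are for ideal gases at 298.15 K, each species at 1 atm. This step's reaction energy is -51.7 kcal/mol in electronic energy and -34.4 kcal/mol in free energy: a correction of +17.3 kcal/mol. +14.4 kcal/mol is the entropy term by itself: two freely moving molecules have become one, which trades translation and rotation for vibration; the rest of the correction, +2.9 kcal/mol, is zero-point energy and thermal enthalpy. For the 22,021 computed steps of whatever class in which two molecules become one, the largest with 28 non-hydrogen atoms, the corrections have their median at +18.1 kcal/mol; +16.1 kcal/mol to +19.7 kcal/mol holds four in five; for a step whose class is not counted, that gives: electronic reaction energy plus 18.1 kcal/mol, margin 2.0 kcal/mol. That count is mostly of cycloadditions, though, and a whole class of any kind can lie outside its margin, often at about 15 kcal/mol. The 422 steps counted for this class have their median correction at +16.9 kcal/mol, and four in five of the corrections lie between +15.4 kcal/mol and +18.3 kcal/mol; this step's own correction lies inside that range. With the class known, add 16.9 kcal/mol to a further step's electronic reaction energy to get the one in free energy, with a margin of 1.5 kcal/mol, that range's farthest reach from its median; both margins are on the correction between the two kinds of energy, neither on the level's own error. For this step the count of molecules alone leads to -33.6 kcal/mol, the calculation to -34.4 kcal/mol: a gap of 0.8 kcal/mol, inside the count's margin of 2.0 kcal/mol. The class's rule yields -51.7 kcal/mol plus 16.9 kcal/mol, that is -34.8 kcal/mol, and leaves 0.4 kcal/mol to the computed -34.4 kcal/mol: inside the class's margin of 1.5 kcal/mol; of the two the class's rule lands nearer.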